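The tetrazole ring of `C[n:6]1[n:5][n:2][c:3](-c2ccc(C#N)cc2)[n:7]1` is five-membered and holds four nitrogens and one carbon. A methyl group sits on N6, and the single ring carbon, C3, bears a benzene ring with a cyano group in the para position. N6 is bonded to N5 and N7, while C3 is bonded to N2 and N7. The step as drawn is `C[n:6]1[n:5][n:2][c:3](-c2ccc(C#N)cc2)[n:7]1>>C[N-:6][N+:7]#[C:3]c1ccc(C#N)cc1.[N:5]#[N:2]`. The step drawn here, read from left to right, is a loss of dinitrogen from a 2,5-disubstituted tetrazole to a nitrile imine. Two ring bonds break, C3-N2 and N6-N5. N5 and N2 stay bonded to each other and leave as `N#N`. What remains is the open chain `C[N-:6][N+:7]#[C:3]c1ccc(C#N)cc1`, with the aryl group at C3, the methyl group at N6, a formal negative charge on N6 and a formal positive charge on N7.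

From the structures one would expect the opening of the ring to be costly, because its delocalization would have to be surrendered at the saddle point. The forecaster reasoned that the strengthening of N5-N2 and C3-N7 would only partly repay the two bonds that break. It reasoned that the aryl ring would help somewhat through conjugation with the developing nitrile imine, so the barrier should be slightly under that of a simple alkyl-substituted tetrazole. The products should lie above the reactant, because a stable ring would become a high-energy dipole. The forecaster reasoned that the stability of dinitrogen would limit that cost.

Throughout, the level is ωB97M-V/def2-TZVP//B3LYP-D3(BJ)/def2-SVP in the gas phase and the energies are given in electronic energy, unless something else is named; a barrier is counted from the reactant at its lowest located minimum. The climb to the saddle point comes to a 52.6 kcal/mol barrier in electronic energy above the reactant at its lowest located minimum at ωB97M-V/def2-TZVP//B3LYP-D3(BJ)/def2-SVP in the gas phase. Regarding the height of this climb, the blind forecast of 40.0 kcal/mol for the barrier in electronic energy above the reactant at its lowest located minimum at ωB97M-V/def2-TZVP//B3LYP-D3(BJ)/def2-SVP in the gas phase lies 12.6 kcal/mol under the calculated value.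

The bare electronic energy is only the start of the series. Zero-point energy is the vibrational energy that a molecule keeps even in its lowest state. With this term included, the calculation arrives at a 48.7 kcal/mol barrier in electronic energy with zero-point energy above the reactant at its lowest located minimum at ωB97M-V/def2-TZVP//B3LYP-D3(BJ)/def2-SVP in the gas phase. Enthalpy is the next kind of energy, with a 49.5 kcal/mol barrier in enthalpy above the reactant at its lowest located minimum at ωB97M-V/def2-TZVP//B3LYP-D3(BJ)/def2-SVP in the gas phase. The harmonic treatment of free energy comes to a 47.7 kcal/mol barrier in free energy (harmonic, 1 atm) above the reactant at its lowest located minimum at ωB97M-V/def2-TZVP//B3LYP-D3(BJ)/def2-SVP in the gas phase. At the other standard state, this treatment stands at a 47.7 kcal/mol barrier in free energy (harmonic, 1 M) above the reactant at its lowest located minimum at ωB97M-V/def2-TZVP//B3LYP-D3(BJ)/def2-SVP in the gas phase. The low modes after Grimme lead to a 47.9 kcal/mol barrier in free energy (low modes after Grimme, 1 atm) above the reactant at its lowest located minimum at ωB97M-V/def2-TZVP//B3LYP-D3(BJ)/def2-SVP in the gas phase. The same treatment at the other standard state yields a 47.9 kcal/mol barrier in free energy (low modes after Grimme, 1 M) above the reactant at its lowest located minimum at ωB97M-V/def2-TZVP//B3LYP-D3(BJ)/def2-SVP in the gas phase.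

From where is the barrier counted? The reactant end of the path offers a minimum of its own, and counting from there brings a 52.6 kcal/mol barrier in electronic energy above the minimum at the reactant end of the path at ωB97M-V/def2-TZVP//B3LYP-D3(BJ)/def2-SVP in the gas phase.

Where does the step lead? The path ends at a reaction energy of 28.7 kcal/mol in electronic energy between the minima at the two ends of the path at ωB97M-V/def2-TZVP//B3LYP-D3(BJ)/def2-SVP in the gas phase. The path also carries a reaction energy of 25.3 kcal/mol in electronic energy between the minima at the two ends of the path at B3LYP-D3(BJ)/def2-SVP in the gas phase. The step shows a reaction energy of 30.6 kcal/mol in electronic energy between the separate, relaxed molecules of the two sides at ωB97M-V/def2-TZVP//B3LYP-D3(BJ)/def2-SVP in the gas phase. The blind forecast of 27.0 kcal/mol for the reaction energy in electronic energy between the separate, relaxed molecules of the two sides at ωB97M-V/def2-TZVP//B3LYP-D3(BJ)/def2-SVP in the gas phase lies 3.6 kcal/mol under the calculated value.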